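`CCOC(=O)[C:6]1=[CH:2][C@H:1]2CC[C@@H:3]1[C:9]2=[O:5]`

Two bonds to break, C1-C9 and C3-C9, and none to make, in `CCOC(=O)[C:6]1=[CH:2][C@H:1]2CC[C@@H:3]1[C:9]2=[O:5]>>CCOC(=O)[C:6]1=[CH:3]CC[CH:1]=[CH:2]1.[C-:9]#[O+:5]`. As drawn, from left to right, this step is a cheletropic loss of carbon monoxide from a cyclic ketone to a diene.

The reactant is a bicyclic ketone: a six-membered carbocycle spanned by one carbonyl carbon. That carbon is C9; it carries O5 and is bonded to C1 and C3, which each hold one hydrogen. Two methylene groups form one link between C1 and C3. The other link runs through C2 and C6, joined by the drawn double bond, with C2 bonded to C1 and C6 bonded to C3. C2 holds a hydrogen, and C6 holds the ethyl ester group. On the product side, C1-C2 rises to a double bond, C6-C3 rises to a double bond, and C2-C6 drops to a single bond. C9 and O5 leave as carbon monoxide, drawn with a triple bond, a formal minus on C9 and a formal plus on O5. The new diene runs from C1 through C2 and C6 to C3, with the ester group on C6, one of its inner carbons. C1 and C3 are stereocentres in the reactant and carry no stereo mark in the product.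

One level serves throughout, B3LYP-D3(BJ)/def2-SVP, and the energies are electronic; no structure was relaxed in a solvent model: each such model acts on the gas-phase geometries as they are; every barrier is taken from the reactant at its lowest located minimum. In a conductor-like polarizable continuum model of acetonitrile this step's barrier is 33.7 kcal/mol; in the SMD (solvation model based on density) continuum model of acetonitrile it is 34.8 kcal/mol: a change of +1.1 kcal/mol. In the class as counted, 453 steps, this change of model moves the barrier by +1.3 kcal/mol in the median; +1.0 kcal/mol to +2.1 kcal/mol covers eight of ten steps; this step belongs to those counted and lies within that span. If a further step of this class is in question, add 1.3 kcal/mol to the value in the conductor-like model of acetonitrile, and the result estimates that step's barrier in the SMD model of acetonitrile; the margin that goes with the estimate is 0.8 kcal/mol (so far does the span reach from its median); the margin tells how well the one model's barrier can stand in for the other's, nothing on either model's accuracy; at 0.8 kcal/mol the margin is over half of the median's 1.3 kcal/mol: the rule says which way the barrier shifts rather than how far. With this step's own numbers the rule reads 33.7 kcal/mol plus 1.3 kcal/mol, or 35.0 kcal/mol, and the calculation in the SMD model of acetonitrile has 34.8 kcal/mol, a distance of 0.2 kcal/mol, inside the margin; had nothing been added, 1.1 kcal/mol would lie between the two.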